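The reactant `O[C@H:9]1[CH:6]=[CH:7][C@@H:2]1O` is a four-membered carbon ring. C9 and C2 are its two saturated ring atoms, they are bonded to each other, and each carries one hydroxy group and one hydrogen. C6 and C7 are the two remaining ring atoms and are joined by the ring's double bond; C6 is the neighbour of C9 and C7 is the neighbour of C2. The product `O/[CH:9]=[CH:6]/[CH:7]=[CH:2]/O` is an open chain of the same four carbons with a hydroxy group at either end. Reading one structure against the other shows what has to happen. C9-C2 breaks, and the ring is gone with it. C9-C6 rises to a double bond. C6-C7 drops to a single bond. C2-C7 rises to a double bond. All four reacting atoms belong to the ring, so the transition state is itself a ring of four atoms.

From these structures alone the forecaster reasoned that the opening would be a single continuous motion. It pictured the ring bond lengthening while the two hydroxy-bearing ends would turn in the same sense and the double bonds would shift. No intermediate was expected on the way. On the position of the saddle point the forecaster argued from two sides. It thought that the release of energy on opening should pull the transition state toward the reactant. It also thought that the ring bond would have to stretch and the ends would have to twist before the double bonds could reorganise. For the height of the barrier the forecaster reasoned that both oxygen substituents would turn outward. It expected each of them to take something off the barrier of a ring without substituents.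

The path is now followed from the ring toward the chain, with the eye on the one ring bond that opens. Two conventions come in here: bond orders are Wiberg bond orders in the IAO basis, and the level is B3LYP-D3(BJ)/def2-SVP in the gas phase and the energies are given in electronic energy, unless something else is named; a barrier is counted from the minimum at the reactant end of the path. The place to look is the top of the profile, where the length of the ring bond shows how open the ring is: 44% into the stretch of the path in which the bonds change, the electronic energy at B3LYP-D3(BJ)/def2-SVP in the gas phase stands at 16.8 kcal/mol above the minimum at the reactant end of the path; C9-C2 is 2.10 Å long (bond order 0.50). As to where the saddle point stands on this path, the transition state lies at 44% of the stretch of the path in which the bonds change. As to the ring bond itself, C9-C2 reaches half of its change at 45% of that stretch. On the position: the blind forecast that the transition state would be central holds: judged by how far the bond changes have come, the transition state is central.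

What remains to be looked at is the product end of the stretch, where the two former ring neighbours have moved apart. There, 99% into the stretch of the path in which the bonds change, the electronic energy at B3LYP-D3(BJ)/def2-SVP in the gas phase stands at -0.8 kcal/mol above the minimum at the reactant end of the path; C9-C2 is 2.55 Å long (bond order 0.12). On the shape of the profile between these points: the blind forecast that the path would run in one stage holds: the path runs in one stage.

The height of the climb is the remaining question. The calculation gives a 16.8 kcal/mol barrier in electronic energy above the minimum at the reactant end of the path at B3LYP-D3(BJ)/def2-SVP in the gas phase. With the energy taken at the second level on the same geometries, the calculation gives a 21.5 kcal/mol barrier in electronic energy above the minimum at the reactant end of the path at ωB97M-V/def2-TZVP//B3LYP-D3(BJ)/def2-SVP in the gas phase. On the height: the blind forecast of 26.0 kcal/mol for the barrier in electronic energy above the minimum at the reactant end of the path at B3LYP-D3(BJ)/def2-SVP in the gas phase came out 9.2 kcal/mol too high.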